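Which bonds have to be made and broken, and between which labelled atoms, in `O=c1o[cH:9][cH:7][cH:3][cH:1]1.C[C:5](C)=[CH2:8]>>C[C:5]1(C)[C@H:9]2OC(=O)[C@H:1]([CH:3]=[CH:7]2)[CH2:8]1`? The step drawn here, read from left to right, is a Diels-Alder reaction of a 2-pyrone with an alkene.

C1-C8 and C9-C5 are the two new bonds, and no bonded pair of atoms is parted. C7-C9 and C1-C3 each drop to a single bond, C8-C5 drops to a single bond, and C3-C7 rises to a double bond.

What are the two molecules on the left? The first is a six-membered ring of five carbons and one oxygen, with a carbonyl carbon bonded to the ring oxygen. From that oxygen the ring runs through C9, C7, C3 and C1 to the carbonyl carbon, and each of these four carbons bears one hydrogen. The second is an alkene of four carbons: C8 is a methylene end, and C5 carries two methyl groups and no hydrogen.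

What sits at the reacting ring atoms? C9 is bonded to the ring oxygen, and C1 to the carbonyl carbon.

What stands on the right? One bicyclic molecule, with C9 and C1 as its bridgeheads. Three bridges of two atoms each link them: the ring oxygen with the carbonyl carbon, C7 with C3, and C5 with C8.

The energies are electronic, in the gas phase; both levels are run on one set of geometries, from B3LYP-D3(BJ)/def2-SVP; a reaction energy is the difference between the separate, relaxed molecules of the two sides. The reaction energy of this step is -14.3 kcal/mol at B3LYP/def2-SVP, -24.1 kcal/mol at B3LYP-D3(BJ)/def2-SVP; that is a shift of -9.8 kcal/mol. In this class, with 317 steps counted, the median shift is -10.4 kcal/mol and eight of ten fall between -12.2 kcal/mol and -8.8 kcal/mol; among those counted, this step lies inside that span. With a further step of this class in hand, its reaction energy at B3LYP/def2-SVP less 10.4 kcal/mol stands for the one at B3LYP-D3(BJ)/def2-SVP, allowing 1.8 kcal/mol, as far as that span reaches from the median; the margin is on the shift between the two levels alone, not on how accurate either level is. For this step the rule yields -14.3 kcal/mol less 10.4 kcal/mol, that is -24.7 kcal/mol; the calculation at B3LYP-D3(BJ)/def2-SVP has -24.1 kcal/mol; the two values lie 0.6 kcal/mol apart, inside the margin.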